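The reactant end of the path is drawn as two molecules, and the whole change as drawn is `CC(=O)[N-:7][N+:6](C)=[CH2:9].COC(=O)OC[C:8]#[CH:5]>>COC(=O)OC[C:8]1=[CH:5][N:7](C(C)=O)[N:6](C)[CH2:9]1`. As drawn, from left to right, this step is a 1,3-dipolar cycloaddition of an azomethine imine to an alkyne. In `[CH2:9]=[N+:6](C)[N-:7]C(C)=O` a chain of three atoms carries the formal charges: C9, a methylene carbon with two hydrogens, is double-bonded to N6, which bears a methyl group and the positive charge, and N6 is singly bonded to N7, which bears an acetyl group and the negative charge. In `[CH:5]#[C:8]COC(=O)OC` C8 and C5 share a triple bond. C5 is the terminal carbon and keeps its one hydrogen, whereas C8 carries a methylene group that links it through oxygen to the methyl carbonate group. Each end of the three-atom chain meets one end of the alkyne: two bonds form, C9-C8 and N7-C5. In the same step C9-N6 drops to a single bond, and C8-C5 goes from a triple to a double bond.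

The product is a neutral molecule with a five-membered ring that holds two adjacent nitrogen atoms and one carbon-carbon double bond. In that ring N7 has three neighbours, namely N6, C5 and the acetyl carbon, and N6 has three as well, namely N7, C9 and the methyl carbon. C9 is now a ring methylene group between N6 and C8.

For the energies that come, unless the sentence names something else, read every energy as electronic energy at B3LYP-D3(BJ)/def2-SVP in the gas phase and every barrier as measured from the complex of the two partners. By bond order is meant the Wiberg bond order in the IAO basis. On the climb, the atoms to look at are C9 and C8 on one side of the ring in the making and N7 and C5 on the other. 24% of the way along the stretch of the path in which the bonds change, the electronic energy at B3LYP-D3(BJ)/def2-SVP in the gas phase lies 8.0 kcal/mol above the complex of the two partners; C9-C8 measures 2.57 Å (bond order 0.14), N7-C5 measures 2.31 Å (0.18). Where does the transition state lie? 36% of the stretch of the path in which the bonds change lies before the transition state. How high does it stand? The calculation gives a 9.0 kcal/mol barrier at B3LYP-D3(BJ)/def2-SVP in the gas phase, in electronic energy, above the complex of the two partners. Beside it stands a 12.8 kcal/mol barrier at ωB97M-V/def2-TZVP//B3LYP-D3(BJ)/def2-SVP in the gas phase, in electronic energy, above the complex of the two partners. How far have the two forming bonds come at that saddle point? The two forming bonds have made 25% of their change in bond order at the transition state, on average: by that measure (under 40% early, over 60% late) it is early; where it lies on the way, in per cent of the stretch, is another measure. The path has a single stage.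

On the descent, the atoms to look at remain C9, C8, N7 and C5. 75% of the way along the stretch of the path in which the bonds change, the electronic energy at B3LYP-D3(BJ)/def2-SVP in the gas phase lies 17.4 kcal/mol below the complex of the two partners; C9-C8 measures 1.80 Å (bond order 0.81), N7-C5 measures 1.77 Å (0.79). From the point at 75% of that stretch the energy has 43.6 kcal/mol yet to fall to the minimum at the product end of the path. The step as a whole has a reaction energy of -61.0 kcal/mol at B3LYP-D3(BJ)/def2-SVP in the gas phase, in electronic energy, between the minima at the two ends of the path.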